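`CO[C:7](=[O:5])[N-:2][N+:6]#[C:1]COC(C)=O`

A: One bond has to be made, C1-O5, and none has to be broken outright: `CO[C:7](=[O:5])[N-:2][N+:6]#[C:1]COC(C)=O>>CO[c:7]1[o:5][c:1](COC(C)=O)[n:6][n:2]1`.

B: What kind of step do we have there?

A: As drawn, from left to right, this step is a ring closure of an N-acyl nitrile imine to a 1,3,4-oxadiazole. The ring closes through the carbonyl oxygen of the alkoxycarbonyl group on nitrogen, not through that group's alkoxy oxygen.

B: Which atoms does the new bond join, and what stands on them in the reactant?

A: Take `CO[C:7](=[O:5])[N-:2][N+:6]#[C:1]COC(C)=O`. C7 carries the methoxy group, the doubly bonded O5 and N2. N2 bears the negative charge and is joined to N6, which bears the positive charge. N6 is joined to C1 by a triple bond, and C1 carries the methylene group with the acetate on it.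

B: So the chain runs O5, C7, N2, N6, C1, and its two ends are the atoms of the new bond. What does the other side show?

A: Look at `CO[c:7]1[o:5][c:1](COC(C)=O)[n:6][n:2]1`. The product holds a five-membered ring of one oxygen, two nitrogens and two carbons. The methoxy group stays on C7, and the acetate arm stays on C1. The drawing carries no formal charges.

B: Which other bonds differ between the two drawings?

A: Drawn with localised bonds in the ring, C7-O5 drops to a single bond and N2-C7 rises to a double bond. C1-N6 is triple on the left and double on the right.

B: The drawings leave the energies open. In what terms do we read them?

A: Unless the sentence names something else, read every energy as electronic energy at B3LYP-D3(BJ)/def2-SVP in the gas phase and every barrier as measured from the minimum at the reactant end of the path. By bond order is meant the Wiberg bond order in the IAO basis.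

B: Look at C1-O5 along the path, then. How long is it on the way up to the barrier?

A: 25% into the stretch of the path in which the bonds change, the electronic energy at B3LYP-D3(BJ)/def2-SVP in the gas phase stands at 9.1 kcal/mol above the minimum at the reactant end of the path; C1-O5 is 2.27 Å long (bond order 0.20).

B: Where does the transition state lie?

A: The transition state lies at 28% of the stretch of the path in which the bonds change. The path has a single stage.

B: How high is the barrier?

A: The calculation gives a 9.2 kcal/mol barrier at B3LYP-D3(BJ)/def2-SVP in the gas phase, in electronic energy, above the minimum at the reactant end of the path. Beside it stands a 6.7 kcal/mol barrier at ωB97M-V/def2-TZVP//B3LYP-D3(BJ)/def2-SVP in the gas phase, in electronic energy, above the minimum at the reactant end of the path.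

B: Is that transition state early or late?

A: Early or late is judged here by the bond order: the forming bond has come 19% of its way at the transition state (early under 40%, late over 60%), which makes it early; the place on the way, in per cent of the stretch, is a second measure.

B: At what point of the stretch is C1-O5 through the middle of its change?

A: C1-O5 reaches half of its change at 59% of the stretch of the path in which the bonds change.

B: And C1-O5 beyond the barrier?

A: 76% into the stretch of the path in which the bonds change, the electronic energy at B3LYP-D3(BJ)/def2-SVP in the gas phase stands at 3.8 kcal/mol below the minimum at the reactant end of the path; C1-O5 is 1.71 Å long (bond order 0.74). The point at 76% of that stretch is not the path's end: its energy stands 20.5 kcal/mol above the minimum at the product end of the path. The step has a -24.3 kcal/mol reaction energy at B3LYP-D3(BJ)/def2-SVP in the gas phase, in electronic energy, between the minima at the two ends of the path. This step's reaction energy is better taken from ωB97M-V/def2-TZVP, which on the same geometries gives -32.8 kcal/mol.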